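`CC(C)C[C:5]#[N+:6][N-:2][C:4](C)=[O:9]`

The bonds to make and break lie among C5, N6, N2, C4 and O9, all labelled in the reaction as drawn: `CC(C)C[C:5]#[N+:6][N-:2][C:4](C)=[O:9]>>CC(C)C[c:5]1[o:9][c:4](C)[n:2][n:6]1`. As drawn, from left to right, this step is a ring closure of an N-acyl nitrile imine to a 1,3,4-oxadiazole.

The starting molecule is an open chain. At one end stands the isobutyl group, attached through its methylene carbon to C5. C5 carries a triple bond to N6, and N6 bears a formal positive charge. N6 is joined to N2, which bears a formal negative charge, and N2 is joined to C4. C4 is the carbonyl carbon of an acetyl group: it holds a methyl group and a double bond to O9. The molecule as a whole is neutral, with its two formal charges on neighbouring nitrogens. O9 is bonded to C4 alone.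

The chain C5, N6, N2, C4, O9 has five atoms, so joining its two ends closes a ring. C5-O9 forms, and it is the one new bond of the step. No bond breaks, and no hydrogen changes place. The other three changes are changes of order. C4-O9 drops to a single bond. N2-C4 rises to a double bond. C5-N6 goes from a triple bond to a double bond. The bond between the two nitrogens is drawn single on both sides. The product is a neutral five-membered ring with no formal charges, in which O9 stands between C5 and C4; C5 now bears the isobutyl group and C4 the methyl group.

Counted from the reactant at its lowest located minimum: electronic energies, gas phase, geometries from B3LYP-D3(BJ)/def2-SVP throughout. Between B3LYP-D3(BJ)/def2-SVP and ωB97M-V/def2-TZVP this step's barrier moves by -2.1 kcal/mol: from 7.3 kcal/mol to 5.2 kcal/mol. Among the 97 steps of its class computed alike the median move is -1.6 kcal/mol; between -2.3 kcal/mol and -1.4 kcal/mol lie eight of ten: this step lies inside that span. What to allow for on a next step of this class computed alike: 0.7 kcal/mol around the barrier at B3LYP-D3(BJ)/def2-SVP with the class's median added, as in eight of ten or more of these steps. For this step the sum is 5.7 kcal/mol and the barrier at ωB97M-V/def2-TZVP 5.2 kcal/mol: 0.5 kcal/mol apart, within the allowance; without the median added the miss is 2.1 kcal/mol; this step is one of the 97 steps counted.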